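`Cl[C:4]#[N+:7][O-:9].CCN(C)[C:5]#[N:2]`

A chlorine sits on C4, and an amino nitrogen carrying an ethyl and a methyl group sits on C5, in the step as drawn: `Cl[C:4]#[N+:7][O-:9].CCN(C)[C:5]#[N:2]>>CCN(C)[c:5]1[o:9][n:7][c:4](Cl)[n:2]1`. The step drawn here, read from left to right, is a 1,3-dipolar cycloaddition of a nitrile oxide to a cyano group.

The left side holds two molecules. The first is a nitrile oxide whose carbon, C4, is joined by a triple bond to N7; N7 carries a formal plus charge, and O9, bonded to N7, carries a formal minus charge. The second is a cyanamide, whose cyano group joins C5 to N2 by a triple bond. The right side holds one molecule, an oxadiazole bearing the chlorine and the amino group, with a ring of five atoms: O9, N7, C4, N2 and C5. No atom leaves either molecule, and the drawing shows no bond as broken. Two bonds form, and each links one molecule to the other: C4-N2 joins the chlorine-bearing carbon to the cyano nitrogen, and O9-C5 joins the oxygen to the amino-bearing carbon. C4-N7 and N2-C5, each triple on the left, are double bonds in the ring as drawn on the right. The formal charges on N7 and O9 are gone on the right, where the molecule is drawn as neutral at every atom.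

A reaction energy here is the product side's energy less the reactant side's, taken between the separate, relaxed molecules of the two sides; the class is one in which two molecules become one; geometries, harmonic frequencies and energies are all computed at B3LYP-D3(BJ)/def2-SVP in the gas phase. For this step the calculation gives a reaction energy of -74.1 kcal/mol in electronic energy and of -69.8 kcal/mol with zero-point energy: its correction is +4.3 kcal/mol. Joining two molecules into one turns part of their free motion into vibrations; each vibration holds zero-point energy even at absolute zero, and the product side carries more of that energy. Over all 22,029 computed steps in which two molecules become one, whatever their class, none larger than 28 non-hydrogen atoms, the corrections have their median at +4.5 kcal/mol; +3.4 kcal/mol to +5.6 kcal/mol holds four in five; where no class is known, add 4.5 kcal/mol to the electronic reaction energy and keep a margin of 1.1 kcal/mol. That margin comes from the classes counted, most of them cycloadditions, and holds less often outside them. Narrowed to this class (66 counted steps) the median correction is +4.1 kcal/mol and four in five fall between +3.7 kcal/mol and +5.3 kcal/mol; this step's own correction lies inside that range. The class's rule gives a further step's reaction energy with zero-point energy as its electronic reaction energy plus 4.1 kcal/mol, give or take 1.2 kcal/mol, that range's farthest reach from its median; such a margin covers the correction alone and says nothing of how accurate either reaction energy is. Worked on this step, the rule by the count of molecules gives -69.6 kcal/mol; computed: -69.8 kcal/mol; 0.2 kcal/mol apart, inside the count's margin of 1.1 kcal/mol. Worked with the class's median, -74.1 kcal/mol plus 4.1 kcal/mol comes to -70.0 kcal/mol, 0.2 kcal/mol from the computed -69.8 kcal/mol, inside the class's margin of 1.2 kcal/mol; the two estimates are equally close.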